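The forecaster could see the two drawn molecules, the list of bonds that change, and the name of the method. No geometry of the saddle point and no energy was available to it. The reaction as drawn is `CC[C:2](C)=[N+:9]=[N-:7].N#CC[CH:6]=[CH2:5]>>CC[C@@:2]1(C)[N:9]=[N:7][CH2:5][C@@H:6]1CC#N`.

Who are the two reactants? In the naming used from here on, partner A is `CC[C:2](C)=[N+:9]=[N-:7]`, which bears C2, N7 and N9, and partner B is `[CH2:5]=[CH:6]CC#N`, which bears C5 and C6. In partner A, C2 carries an ethyl and a methyl group and is joined through N9 to the terminal N7. In partner B, C5 is the terminal methylene end of the double bond, and C6 carries a methylene group that bears the cyano group. The product `CC[C@@]1(C)N=NC[C@@H]1CC#N` holds a five-membered ring.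

Which bonds must change? C2-C6 forms and N7-C5 forms, and these close the ring. The double bond C6-C5 drops to a single bond, and C2-N9 drops to a single bond as well.

How did the forecaster reach its barrier? The forecaster reasoned that C2 should be the nucleophilic end of partner A. It thought that the two alkyl groups on C2 would make partner A more reactive. The forecaster judged that the cyano group could act on the double bond only through the intervening methylene group, so that partner B would be only weakly activated. It also expected the meeting of the substituted C2 with the substituted C6 to cost energy. The forecaster argued that joining two molecules into one should add a further cost in free energy, and that the barrier should therefore lie above that of an unencumbered addition of this kind.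

How did it reach its lengths? The forecaster reasoned that C2 would reach for the alkene first, so that C2-C6 should be the shorter contact. It expected the groups on C2 and C6 to keep that contact somewhat stretched all the same. The contact N7-C5 was expected to be the longer one.

And the look of the saddle point? The forecaster pictured both new bonds as still distant from their final lengths, and it concluded that the transition state should be early.

Now the calculation, beginning with geometry. The optimised saddle point has a single imaginary frequency of 420i cm-1. It shows C2-C6 measuring 2.29 Å at the transition state, against C2-C6 measuring 1.56 Å at the product end of the path. On this carbon-carbon contact, the blind forecast of 2.25 Å for C2-C6 at the transition state came out 0.04 Å too short, which counts as a hit.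

What of the second contact? The same structure has N7-C5 measuring 2.22 Å, and the ring ends with N7-C5 measuring 1.48 Å at the product end of the path. The blind forecast of 2.45 Å for N7-C5 at the transition state came out 0.23 Å too long. The guess that C2-C6 would be the shorter of the two contacts did not hold.

How is the motion across the saddle point shared? In the calculation, C2-C6 makes up 54% of the stretching of the two forming bonds in the imaginary mode, and N7-C5 makes up 46% of the stretching of the two forming bonds in the imaginary mode.

How high is the climb? A word on conventions comes before any energy: what follows is free energy (harmonic, 1 atm) at ωB97M-V/def2-TZVP on geometries from B3LYP-D3(BJ)/def2-SVP in the gas phase wherever nothing else is named, with each barrier counted from the separated molecules. The decomposition of the electronic barrier comes first: the 18.2 kcal/mol of electronic energy to distort partner A, the 10.2 kcal/mol of electronic energy to distort partner B and the electronic interaction energy of -20.0 kcal/mol between them add up to the barrier of 8.4 kcal/mol in electronic energy above the separated molecules at B3LYP-D3(BJ)/def2-SVP in the gas phase. Between the two costs of distortion, the electronic distortion energy of partner A at B3LYP-D3(BJ)/def2-SVP in the gas phase, 18.2 kcal/mol, is larger than that of partner B, 10.2 kcal/mol. The ring closure comes with a -22.9 kcal/mol reaction energy in free energy (harmonic, 1 atm) between the separate, relaxed molecules of the two sides at ωB97M-V/def2-TZVP//B3LYP-D3(BJ)/def2-SVP in the gas phase. For the climb itself the computed value is a 27.1 kcal/mol barrier in free energy (harmonic, 1 atm) above the separated molecules at ωB97M-V/def2-TZVP//B3LYP-D3(BJ)/def2-SVP in the gas phase. As to this height, the blind forecast of 24.0 kcal/mol for the barrier in free energy (harmonic, 1 atm) above the separated molecules at ωB97M-V/def2-TZVP//B3LYP-D3(BJ)/def2-SVP in the gas phase came out 3.1 kcal/mol too low.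

How much has changed at the saddle point? For what follows, by bond order is meant the Wiberg bond order in the IAO basis, by charge the IAO charge, at B3LYP-D3(BJ)/def2-SVP. Of the new bonds, the bond order of C2-C6 at the transition state, 0.34, and that of N7-C5, 0.33, are about the same. The two other changing bonds appear as C2-N9 with a bond order of 1.25 at the transition state and C6-C5 with a bond order of 1.58. In terms of progress, the two forming bonds have made 34% of their change in bond order on average. Along the whole path, along the path C2-C6 and N7-C5 change together. Regarding the position of the saddle point on that path, the blind forecast that the transition state would be early holds: this is an early transition state.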